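`C[C:8]#[N+:4][O-:9].C/[CH:2]=[CH:3]\Cl>>C[C:8]1=[N:4][O:9][C@H:3](Cl)[C@@H:2]1C`

`C[C:8]#[N+:4][O-:9].CO/[CH:3]=[CH:2]\C>>CO[C@@H:3]1[O:9][N:4]=[C:8](C)[C@@H:2]1C`

Taken from left to right as drawn, the one reaction is a 1,3-dipolar cycloaddition of a nitrile oxide to an alkene and so is the other.

The chloro member has a chlorine atom on C3 where the methoxy member has a methoxy group, and that group is the single change between the two. On the left-hand side of each reaction stand two molecules: the nitrile oxide, with a triple bond C8-N4, a positive formal charge on N4 and a negative one on O9, and the alkene, with its double bond C2-C3. On the right-hand side stands one molecule, a five-membered ring of C8, N4, O9, C3 and C2. Two bonds are new there: C8-C2 and O9-C3. C2-C3 drops to a single bond, C8-N4 is drawn double, and both formal charges are gone. The changed group sits on C3 on both sides, directly on an atom whose bonds change: at one end of the alkene double bond on the left, and on the ring carbon bonded to O9 on the right.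

A difference of 1.0 kcal/mol or less is too close to call; above that, the lower reaction energy is the more negative or less positive one; neither the kind of energy nor the medium changes: each number is an electronic reaction energy in the gas phase; structures are not part of the comparison: reactants and products are those optimised at B3LYP-D3(BJ)/def2-SVP for both levels; one definition serves both members: right-hand side less left-hand side, taken between the separate, relaxed molecules of the two sides.

For the reaction energy at M06-2X/def2-TZVP the calculation returns -45.9 kcal/mol for the chloro member and -50.3 kcal/mol for the methoxy member; the methoxy member's reaction energy is the lower of the two, by 4.4 kcal/mol.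

The chloro member's reaction energy at ωB97M-V/def2-TZVP amounts to -50.2 kcal/mol, the methoxy member's to -54.4 kcal/mol: a difference of 4.2 kcal/mol, and the methoxy member lies lower.

The difference, the methoxy member's reaction energy less the chloro member's, is what a formal exchange would cost or give: the methoxy member's reaction forwards together with the chloro member's backwards.

The chloro member's reaction energy shifts by -4.3 kcal/mol between M06-2X/def2-TZVP and ωB97M-V/def2-TZVP; the methoxy member's shifts by -4.1 kcal/mol; that takes the difference from -4.4 kcal/mol to -4.2 kcal/mol: a change of 0.2 kcal/mol.

For this class the count runs over 865 pairs, which draw on 961 reactions: by size, reaction energies shift by 4.3 kcal/mol in the median and differences change by 0.3 kcal/mol; eight in ten differences change by no more than 0.7 kcal/mol; for the 595 pairs that can be ranked at M06-2X/def2-TZVP, the ranking at ωB97M-V/def2-TZVP is the same in 561, reversed in none and too close to call in 34; that count includes this pair.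

In the case of one more pair from this class, take the difference at ωB97M-V/def2-TZVP to be its value at M06-2X/def2-TZVP: within 0.7 kcal/mol of that value eight times out of ten; of the 595 ranked pairs the ranking survives in 561; single reaction energies are shifted at least twice as much, 4.3 kcal/mol against 0.3 kcal/mol in the median; whether either level is right in itself, these counts do not say.

The rule, applied to this pair, misses by 0.2 kcal/mol, within the 0.7 kcal/mol allowed; the ranking is the same both times: the methoxy member lies lower at M06-2X/def2-TZVP and at ωB97M-V/def2-TZVP.

How often such an estimate holds was counted on some computed cases of the class; for further cases it may hold less often.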